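`[CH:7]#[N+:2][O-:5].CC[C:3](C(=O)OC)=[CH2:8]`

Student: If a paper quotes a barrier for this cycloaddition, how far does that number depend on the level at which it is given?

Tutor: Start with the ring in which the bonds change. At the saddle point the reacting atoms C7, N2, O5, C8 and C3 form a ring of five atoms, with the ester carbonyl group s-trans to the reacting C3-C8 double bond. Three of them come from `[CH:7]#[N+:2][O-:5]`, where C7 is joined to N2 and N2 carries O5. The other two come from `CC[C:3](C(=O)OC)=[CH2:8]`, where C3 bears the ethyl group and the ester group, and C8 is the methylene end. Write the whole step as `[CH:7]#[N+:2][O-:5].CC[C:3](C(=O)OC)=[CH2:8]>>CC[C@:3]1(C(=O)OC)[CH:7]=[N:2][O:5][CH2:8]1`. C7-C3 forms and O5-C8 forms, and these two new bonds close the ring of the product `CC[C@:3]1(C(=O)OC)[CH:7]=[N:2][O:5][CH2:8]1`. In the drawing, C7-N2 drops to a double bond and C3-C8 drops to a single bond.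

Now to the way the numbers were obtained. The saddle point and the minima on both sides were optimised once, at B3LYP-D3(BJ)/def2-SVP in the gas phase. Every other level is a single point on those structures. Before any energy we need a convention: barriers are counted from the separated molecules; unless something else is named they are given in electronic energy, in the gas phase, at B3LYP-D3(BJ)/def2-SVP.

How high is the climb at the geometry's own level, and what is the energy of the ring closure? The optimisation yields a 9.9 kcal/mol barrier in electronic energy above the separated molecules at B3LYP-D3(BJ)/def2-SVP in the gas phase. Beside it stands a -39.1 kcal/mol reaction energy in electronic energy between the separate, relaxed molecules of the two sides at B3LYP-D3(BJ)/def2-SVP in the gas phase.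

What does each of the other three levels say of the same saddle point? Take them one name after another, beginning with the level that shares the basis set of the geometry. There the single points give a 9.7 kcal/mol barrier in electronic energy above the separated molecules at PBE0-D3(BJ)/def2-SVP//B3LYP-D3(BJ)/def2-SVP in the gas phase, along with a -46.0 kcal/mol reaction energy in electronic energy between the separate, relaxed molecules of the two sides at PBE0-D3(BJ)/def2-SVP//B3LYP-D3(BJ)/def2-SVP in the gas phase. As for the shift, going from B3LYP-D3(BJ)/def2-SVP to PBE0-D3(BJ)/def2-SVP//B3LYP-D3(BJ)/def2-SVP, in electronic energy in the gas phase, moves the barrier, counted from the separated molecules, by 0.2 kcal/mol, which counts as about the same.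

Next comes a 12.9 kcal/mol barrier in electronic energy above the separated molecules at M06-2X/6-31G(d)//B3LYP-D3(BJ)/def2-SVP in the gas phase. Its companion is a -49.4 kcal/mol reaction energy in electronic energy between the separate, relaxed molecules of the two sides at M06-2X/6-31G(d)//B3LYP-D3(BJ)/def2-SVP in the gas phase. Against the starting level, going from B3LYP-D3(BJ)/def2-SVP to M06-2X/6-31G(d)//B3LYP-D3(BJ)/def2-SVP, in electronic energy in the gas phase, raises the barrier, counted from the separated molecules, by 3.0 kcal/mol.

The remaining level returns a 13.9 kcal/mol barrier in electronic energy above the separated molecules at ωB97M-V/def2-TZVP//B3LYP-D3(BJ)/def2-SVP in the gas phase. For the ring closure it has a -45.6 kcal/mol reaction energy in electronic energy between the separate, relaxed molecules of the two sides at ωB97M-V/def2-TZVP//B3LYP-D3(BJ)/def2-SVP in the gas phase. And for your question, going from B3LYP-D3(BJ)/def2-SVP to ωB97M-V/def2-TZVP//B3LYP-D3(BJ)/def2-SVP, in electronic energy in the gas phase, raises the barrier, counted from the separated molecules, by 3.9 kcal/mol.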